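The azide `[N-:6]=[N+:9]=[N:3]c1ccc(Cl)cc1` carries its chlorophenyl ring on N3, the nitrogen at one end of the chain N3, N9, N6; the central N9 bears no group, and the terminal N6 bears none either. The alkyne `[CH:7]#[C:2]CC` has an ethyl group on C2 and a hydrogen on C7. The two ends of the azide chain differ in what they carry, and the two alkyne carbons differ too. Each end of the chain has to bond to one alkyne carbon, and two pairings can be drawn.

One pairing, the path that puts the substituted carbon at the terminal nitrogen, forms N3-C7 and N6-C2: `Clc1ccc([N:3]=[N+:9]=[N-:6])cc1.CC[C:2]#[CH:7]>>CC[c:2]1[n:6][n:9][n:3](-c2ccc(Cl)cc2)[cH:7]1`. It leads to `CC[c:2]1[cH:7][n:3](-c2ccc(Cl)cc2)[n:9][n:6]1`, where the ethyl-bearing ring carbon C2 is bonded to N6 and the aryl-bearing N3 is bonded to C7, which carries hydrogen. The other pairing, the path that puts the substituted carbon at the substituted nitrogen, forms N3-C2 and N6-C7: `Clc1ccc([N:3]=[N+:9]=[N-:6])cc1.CC[C:2]#[CH:7]>>CC[c:2]1[n:3](-c2ccc(Cl)cc2)[n:9][n:6][cH:7]1`. It leads to `CC[c:2]1[cH:7][n:6][n:9][n:3]1-c1ccc(Cl)cc1`, where the ethyl group and the chlorophenyl ring stand on neighbouring ring atoms, C2 and N3. Both products hold a ring of five atoms, three of them nitrogen and two of them carbon.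

The forecaster reasoned that the ethyl group was a weak donor and the chlorophenyl ring a weak acceptor. It reasoned that the electronic match should therefore lean only slightly toward pairing N6 with C7. The forecaster argued that this pairing would also place the ethyl group beside the aryl-bearing nitrogen at a small penalty. The forecaster judged that two weak effects pointing in opposite directions should leave the two barriers about the same.

Unless something else is named, barriers are counted from the separated molecules and given in electronic energy, in the gas phase, at ωB97M-V/def2-TZVP//B3LYP-D3(BJ)/def2-SVP. As to the two barriers, the blind forecast that the two barriers would come out about the same holds: the barrier in electronic energy above the separated molecules at ωB97M-V/def2-TZVP//B3LYP-D3(BJ)/def2-SVP in the gas phase on the substituted carbon at substituted nitrogen path, 19.6 kcal/mol, and that on the substituted carbon at terminal nitrogen path, 20.2 kcal/mol, are about the same.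

Charges are IAO charges and bond orders are Wiberg bond orders in the IAO basis, at B3LYP-D3(BJ)/def2-SVP. Two bonds form on each path, and at the saddle point the question is how far each has come. The transition state is early in both paths. Starting with the pairing of N3 and C7, N3-C7 has covered 21% of the way to its product bond order at the transition state of the substituted carbon at terminal nitrogen path. For the other new bond of this path, N6-C2 has covered 23% of the way to its product bond order. N6-C2 and N3-C7 are about equally far along at the transition state of the substituted carbon at terminal nitrogen path. Turning to the rival path, N3-C2 has covered 19% of the way to its product bond order at the transition state of the substituted carbon at substituted nitrogen path, and N6-C7 has covered 25% of the way to its product bond order.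

Between the two saddle points, the barrier in electronic energy above the separated molecules at ωB97M-V/def2-TZVP//B3LYP-D3(BJ)/def2-SVP in the gas phase of the substituted carbon at terminal nitrogen path and that of the substituted carbon at substituted nitrogen path lie 0.6 kcal/mol apart, which counts as about the same. On this gap, the substituted carbon at substituted nitrogen path and the substituted carbon at terminal nitrogen path lie too close to name a winner.

The charges at the two saddle points can be taken atom by atom. At the terminal nitrogen, the charge on N6 at the transition state of the substituted carbon at substituted nitrogen path, -0.13 e, and that at the transition state of the substituted carbon at terminal nitrogen path, -0.15 e, are about the same. The aryl-bearing nitrogen shows -0.20 e on N3 at the transition state of the substituted carbon at substituted nitrogen path and -0.18 e on N3 at the transition state of the substituted carbon at terminal nitrogen path. On the alkyne carbons the calculation finds 0.01 e on C2 at the transition state of the substituted carbon at substituted nitrogen path and -0.23 e on C7. The rival path has -0.02 e on C2 at the transition state of the substituted carbon at terminal nitrogen path and -0.20 e on C7.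

Both branches of the fork end in a ring, and for these two products the reaction energy in electronic energy between the separate, relaxed molecules of the two sides at ωB97M-V/def2-TZVP//B3LYP-D3(BJ)/def2-SVP in the gas phase on the substituted carbon at substituted nitrogen path, -70.6 kcal/mol, and that on the substituted carbon at terminal nitrogen path, -71.2 kcal/mol, are about the same. Turning to the geometry's own level, the barrier in electronic energy above the separated molecules at B3LYP-D3(BJ)/def2-SVP in the gas phase on the substituted carbon at substituted nitrogen path, 13.6 kcal/mol, and that on the substituted carbon at terminal nitrogen path, 14.4 kcal/mol, are about the same.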